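What happens to the atoms in this step, and what can I read from the drawing alone?

Begin with the groups on the reacting atoms in `CC(C)[C@:8]1(C(F)(F)F)[CH2:7][C:5](=O)[O:3]1>>CC(C)[C:8](C(F)(F)F)=[CH2:7].O=[C:5]=[O:3]`: C8 carries an isopropyl group and a trifluoromethyl group, C7 is a methylene carbon with two hydrogens, and C5 carries a carbonyl oxygen.

As drawn, from left to right, this step is a loss of carbon dioxide from a beta-lactone ([2+2] cycloreversion to an alkene).

The reactant is a single molecule, a lactone whose ring holds four atoms. Within that ring, O3 links C5 to C8, and C7 links C8 to C5. C8 is drawn as a stereocentre, and it bears no hydrogen. The product side has two molecules. One is an alkene, in which C7 is a methylene end joined by a double bond to C8, and C8 is no longer a stereocentre. The other is carbon dioxide, in which C5 holds O3 and the former carbonyl oxygen, each by a double bond. Two bonds break: C7-C5 is lost, and C8-O3 is lost. No new bond joins two atoms that were apart in the reactant. C7-C8 rises to a double bond. O3-C5 rises to a double bond.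

A reaction energy is the difference between the separate, relaxed molecules of the two sides; all energies are electronic energies in the gas phase; only the level of the energy changes: the geometries are those of B3LYP-D3(BJ)/def2-SVP.

The reaction energy of this step is -8.4 kcal/mol at B3LYP-D3(BJ)/def2-SVP, -15.4 kcal/mol at B3LYP-D3(BJ)/def2-TZVP; the shift is -7.0 kcal/mol.

In this class, with 172 steps counted, the median shift is -6.0 kcal/mol, with eight of ten between -6.7 kcal/mol and -5.1 kcal/mol; this step, one of those counted, lies under that span.

For a further step in this class, the reaction energy at B3LYP-D3(BJ)/def2-TZVP is estimated as the one at B3LYP-D3(BJ)/def2-SVP less 6.0 kcal/mol; the margin is 0.9 kcal/mol, as far as that span reaches from the median; what the margin covers is the shift's spread among the counted steps, not the error of either level.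

Applied to this step, the rule turns -8.4 kcal/mol into -14.4 kcal/mol (less 6.0 kcal/mol), against -15.4 kcal/mol at B3LYP-D3(BJ)/def2-TZVP, 1.0 kcal/mol away, outside the margin.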